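`Cc1ccc(-c2cn([C@@H]3CCC[C:3]3=[O:4])nn2)cc1.[RuH:5]<-1<-2<-3<-4<-56(<-[NH:6](C)CC[O]6)<-[c]6(C)[cH]1[cH]2[c]3(C(C)C)[cH]4[cH]56`

The organic partner, a cyclopentanone with C3 as its carbonyl carbon, O4 as its oxygen and a tolyl triazole bound through nitrogen to the ring carbon beside C3, has no bond to the metal at the start of the step; H5 sits on Ru5 and H6 on N6. The step is drawn here: `Cc1ccc(-c2cn([C@@H]3CCC[C:3]3=[O:4])nn2)cc1.[RuH:5]<-1<-2<-3<-4<-56(<-[NH:6](C)CC[O]6)<-[c]6(C)[cH]1[cH]2[c]3(C(C)C)[cH]4[cH]56>>Cc1ccc(-c2cn([C@@H]3CCC[C@@H:3]3[OH:4])nn2)cc1.[Ru:5]<-1<-2<-3<-4<-56(<-[cH]7[cH]1[c]2([cH]3[cH]5[c]47C)C(C)C)[N:6](CC[O]6)C`

The origin of the energies and coordinates is the neural network potential OrbMol v2. The two drawn molecules make up a single complex at the start and at the end. What happens here is the reduction of a carbonyl group by a ruthenium hydride and the amine bound beside it. At the start Ru5 carries cymene and an amino alkoxide. An ethylene link joins N6 to the alkoxide oxygen, and N6 carries a methyl group. The cymene ring carries a methyl group and an isopropyl group. An arrow shows a ligand atom that lends electrons to the metal, and arrows from neighbouring carbons stand for one side-on hold. As the drawing has it, C3-H5 and O4-H6 form while Ru5-H5 and N6-H6 break.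

The forecaster was given the drawing, the kind of step, the method and a note on the starting form, and no number. The forecaster judged H5 quite hydridic, as the uncharged half-sandwich metal holds a strongly donating cymene ring and an anionic alkoxide arm, and it reasoned that H6 was acidic, its nitrogen being bound to the metal. It expected a concerted outer-sphere step in which H6 first bonded to O4 and polarised the carbonyl, with H5 then moving to C3 and proton transfer finishing slightly later or nearly in step. It reasoned that the strained ketone and the electron-withdrawing triazole made C3 more electrophilic than in a simple ketone, and that the change from a trigonal to a tetrahedral centre relieved some ring strain, but it was mistaken in its appeal to strain, as in a cyclopentanone that change adds eclipsing strain. It took the start to be a hydrogen-bonded pair, a stabilised complex, and still judged the barrier modest. It reasoned that the metal amide was stabilised by donation from nitrogen and the alkoxide oxygen, and that the activated ketone tilted an otherwise nearly balanced hydrogenation slightly downhill. It expected a saddle point somewhat early to central for hydride transfer, with C3-H5 still long and Ru5-H5 stretched only modestly.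

At this saddle point the hydride is the atom on the move, and the proton is still on nitrogen. Ru5-H5 stands at 1.71 Å at the saddle point, and C3-H5 comes to 1.51 Å at the saddle. The guess of 1.56 Å for C3-H5 at the saddle point proved 0.05 Å too long, and on Ru5-H5 at the saddle point the forecaster offered 1.74 Å, which is 0.03 Å too long. N6-H6 is 1.03 Å in the transition structure, and O4-H6 is 1.77 Å in the transition state. At the transition state O4-C3 reads 1.25 Å, and Ru5-N6 comes to 2.16 Å in the transition structure. At the transition state the angle Ru5-H5-C3 comes to 152°, and at the saddle point the angle N6-H6-O4 comes to 159°. No bond lengths are given for the start and the end, as too few were checked.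

OrbMol v2 was fitted to ωB97M-V/def2-TZVPD; a small network trained at that level on similar steps corrected its electronic energies. The electronic energies contain no zero-point energy, while a hydrogen moves in this step. Gas-phase electronic energy is meant, measured from the first minimum. The step has an activation barrier of 8.8 kcal/mol. The barrier counts from a single arrangement and conformer of the partners, and a lower one is not ruled out. For the barrier the guess was 8.0 kcal/mol, 0.8 kcal/mol too low. The step ends 6.9 kcal/mol below its start. The profile also holds a return barrier of 15.7 kcal/mol. The guess for the end minus the start, -3.0 kcal/mol, proved 3.9 kcal/mol too high. The path runs through to the alcohol, and it is less sure that no ion pair, with the hydride alone moved, lies on the way behind a saddle point of its own. The other steps of the cycle were not computed.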